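In `O=[C:5]1[CH2:7][CH:2]=[C:4](c2ccc(F)cc2)[CH2:6][O:3]1>>O=[C:5]=[O:3].Fc1ccc([C:4]([CH:2]=[CH2:7])=[CH2:6])cc1`, the bonds to break are C7-C5 and C6-O3, and no bond has to be made between two atoms that start unbonded.

As drawn, from left to right, this step is a retro-hetero-Diels-Alder loss of carbon dioxide from a 3,6-dihydro-2-pyranone to a diene.

The starting material is one molecule, `O=[C:5]1[CH2:7][CH:2]=[C:4](c2ccc(F)cc2)[CH2:6][O:3]1`, with a six-membered ring of C5, C7, C2, C4, C6 and O3. C5 is the carbonyl carbon of a cyclic ester: it has a double bond to an oxygen that carries no label, a single bond to the ring oxygen O3 and a single bond to the methylene carbon C7. C7 links C5 to C2, a carbon with one hydrogen and a double bond to C4. C4 bears the ring's one substituent, a para-fluorophenyl group, and a single bond to C6, the second methylene carbon. C6 is bonded to O3. The fluorine stands para to C4 on the benzene ring, and neither the fluorine nor the benzene ring has a bond on the list of changes.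

C7-C5 breaks, and this parts the carbonyl carbon from the carbon chain. C6-O3 breaks, and this parts the ring oxygen from the second methylene carbon. O3-C5 rises to a double bond. C7-C2 rises to a double bond. C4-C6 rises to a double bond. C2-C4 drops to a single bond. No hydrogen changes its carbon.

The product side holds two molecules. One is carbon dioxide, `O=[C:5]=[O:3]`, with C5 double-bonded to each of its two oxygens. The other is the diene `[CH2:7]=[CH:2][C:4](=[CH2:6])c1ccc(F)cc1`, whose two new double bonds end in the methylene carbons C7 and C6, with the para-fluorophenyl group on C4.

Counted from the reactant at its lowest located minimum; in this class one molecule passes through the saddle point; all at B3LYP-D3(BJ)/def2-SVP, geometries and harmonic frequencies too, as an ideal gas at 298.15 K and 1 atm.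

The Gibbs free energy of activation is the electronic barrier plus the changes in zero-point energy and thermal enthalpy, plus the entropy term, which is minus the temperature times the change in entropy.

The barrier goes from 41.0 kcal/mol in electronic energy to 38.8 kcal/mol in free energy: by -2.2 kcal/mol.

Over 491 counted reactions of the class: a median of -2.2 kcal/mol, -2.9 kcal/mol to -1.4 kcal/mol for four in five; here it lies inside that range.

Among these reactions a correction of -2.2 kcal/mol brought the electronic barrier to the one in free energy, within a margin of 0.8 kcal/mol, in at least four cases in five.

41.0 kcal/mol less 2.2 kcal/mol leaves 38.8 kcal/mol; computed: 38.8 kcal/mol; the gap, 0.0 kcal/mol, lies inside the margin.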